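Two bonds form and two break in `Clc1cccc(-c2ccc[n:5]c2)c1.C[C:1](=[O:2])[O:9][OH:6]>>Clc1cccc(-c2ccc[n+:5]([O-:6])c2)c1.C[C:1]([OH:2])=[O:9]`: N5-O6 and H6-O2 are new, while O6-H6 and O6-O9 are lost. As drawn, from left to right, this step is an oxidation of a pyridine at nitrogen to its N-oxide by a peracid. The left side holds two molecules. The first, `Clc1cccc(-c2ccc[n:5]c2)c1`, is a pyridine with a chlorophenyl group on one ring carbon, the chlorine standing meta to the bond that joins the two rings. A single ring carbon bearing hydrogen separates the substituted carbon from N5. The only neighbours of N5 are two ring carbons, each bearing a hydrogen, and N5 has no formal charge. The second molecule, `C[C:1](=[O:2])[O:9][OH:6]`, is peracetic acid, a chain that runs from the methyl group through C1 to O9, O6 and H6, with O2 joined to C1 by a double bond. O6 is bonded to O9 and H6 and to nothing else. The right side also holds two molecules. In the pyridine N-oxide `[O-:6][n+:5]1cccc(-c2cccc(Cl)c2)c1`, O6 has left O9 and passes to N5. N5 now has three neighbours and a formal positive charge, O6 has one neighbour and a formal negative charge, and the molecule is neutral overall. The other product, `C[C:1](=[O:9])[OH:2]`, is acetic acid. H6 has left O6 and passes to O2, which now carries it as a hydroxyl group. C1-O2 drops to a single bond. O9-C1 rises to a double bond, and C1 is the single neighbour that remains to O9. The energies are electronic, in the gas phase; each reaction energy is taken between the separate, relaxed molecules of the two sides; one set of geometries, optimised at B3LYP-D3(BJ)/def2-SVP, serves both levels. This step's reaction energy reads -25.5 kcal/mol at B3LYP-D3(BJ)/def2-SVP and -21.5 kcal/mol at ωB97M-V/def2-TZVP: the reaction energy shifts by +4.0 kcal/mol. Over 58 counted steps of this class, the median shift is +4.1 kcal/mol, with eight of ten between +3.8 kcal/mol and +5.0 kcal/mol; this step is among those counted and lies inside that span. Given a further step of the class, the estimate of the reaction energy at ωB97M-V/def2-TZVP is the value at B3LYP-D3(BJ)/def2-SVP plus 4.1 kcal/mol, give or take 0.9 kcal/mol, as far as that span reaches from the median; that margin is on the change of level alone. Worked on this step, -25.5 kcal/mol plus 4.1 kcal/mol makes -21.4 kcal/mol; the value computed at ωB97M-V/def2-TZVP is -21.5 kcal/mol, a gap of 0.1 kcal/mol, inside the margin.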